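I read the drawing and nothing else yet: `c1ccc([C:1]#[N+:9][CH2-:8])cc1.C[C:4]#[C:5]C(F)(F)F>>C[C:4]1=[C:5](C(F)(F)F)[C:1](c2ccccc2)=[N:9][CH2:8]1`. On the left a phenyl ring sits on C1. C1 is triple-bonded to N9, and N9 carries the formal positive charge. Next to N9 stands C8, a methylene end with the formal negative charge. The second molecule has a methyl group on C4 and a trifluoromethyl group on C5. Neither of these two carbons has a hydrogen on it.

The step drawn here, read from left to right, is a 1,3-dipolar cycloaddition of a nitrile ylide to an alkyne.

Now I follow the atoms across the arrow. In the product C1 is bonded to C5, and C8 is bonded to C4. So two bonds form: C1-C5 and C8-C4. I walk round the new ring: C1, C5, C4, C8, N9. The product as drawn holds a five-membered ring. The phenyl ring stays on C1, the trifluoromethyl group stays on C5, and the methyl group stays on C4. C5 with its trifluoromethyl group is now the neighbour of C1. C4 with its methyl group is now the neighbour of C8. C8 carries two hydrogens on both sides of the arrow. The link between C4 and C5 is drawn triple on the left and double on the right. The link between C1 and N9 is drawn the same way. The product carries no formal charges. I commit to that reading of the atoms and turn to the energies.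

Energies are given in electronic energy at B3LYP-D3(BJ)/def2-SVP in the gas phase and a barrier is counted from the complex of the two partners, unless something else is named. By bond order is meant the Wiberg bond order in the IAO basis, by charge the IAO charge.

Now the path. I watch two distances, C1 to C5 and C8 to C4. Once 2% of the stretch of the path in which the bonds change lies behind, the electronic energy at B3LYP-D3(BJ)/def2-SVP in the gas phase has come to 3.5 kcal/mol above the complex of the two partners; C1-C5 measures 2.71 Å (bond order 0.06), C8-C4 measures 2.91 Å (0.06).

Where does the transition state lie? The transition state is reached at 28% of the stretch of the path in which the bonds change.

How high does the energy stand there? The calculation gives a barrier that comes to 6.0 kcal/mol above the complex of the two partners, in electronic energy at B3LYP-D3(BJ)/def2-SVP in the gas phase. Beside it stands a barrier that comes to 7.3 kcal/mol above the complex of the two partners, in electronic energy at ωB97M-V/def2-TZVP//B3LYP-D3(BJ)/def2-SVP in the gas phase.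

How far have the two forming bonds changed at that saddle point? At the transition state the two forming bonds stand, on average, at 17% of their change in bond order; under 40% counts as early and over 60% as late, so it is early; the per cent of the stretch measures something else, the place on the way.

Along the path the bonds change in one stage.

I go on along the path and check C1 and C5, then C8 and C4 again. Once 49% of the stretch of the path in which the bonds change lies behind, the electronic energy at B3LYP-D3(BJ)/def2-SVP in the gas phase has come to 1.1 kcal/mol below the complex of the two partners; C1-C5 measures 2.28 Å (bond order 0.43), C8-C4 measures 2.15 Å (0.50).

From the point at 49% of that stretch the energy has 87.6 kcal/mol yet to fall to the minimum at the product end of the path. The step carries a -88.7 kcal/mol reaction energy between the minima at the two ends of the path, in electronic energy at B3LYP-D3(BJ)/def2-SVP in the gas phase.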